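`O=[C:5]1N[CH2:4]C[NH:7]1`

Two ring nitrogens flank the carbonyl carbon C5 in the reaction as drawn, `O=[C:5]1N[CH2:4]C[NH:7]1>>O=[C:5]1N[CH-:4]C[NH2+:7]1`. A hydrogen-nitrogen bond forms and a carbon-hydrogen bond breaks: this pattern the step shares with the other members of its class, steps that start from one molecule, all from two public data sets, all recomputed at one level. In the steps of one class the same bonds change and the same ones share an atom; the members have at most 9 non-hydrogen atoms. The reactant is a cyclic urea: a five-membered ring of three carbon atoms and two nitrogen atoms, in which C5 carries an exocyclic oxygen by a double bond and is bonded to both nitrogens. N7 is one of these nitrogens; it bears one hydrogen, and its other ring neighbour is a methylene carbon. The second nitrogen also bears one hydrogen and is bonded to C4. C4 is a ring methylene carbon as well: it bears two hydrogens, H4 among them, and its ring neighbours are that second nitrogen and the unlabelled methylene carbon bonded to N7. C4 and N7 have this methylene carbon as a common neighbour and share no bond with each other. H4 therefore passes between two ring atoms that stand one atom apart: C4-H4 breaks and N7-H4 forms. The product bears two formal charges of opposite sign in the one ring: C4, with one hydrogen remaining, has a formal negative charge, and N7, now with two hydrogens, has a formal positive charge. B3LYP-D3(BJ)/def2-SVP for energies, geometries and harmonic frequencies alike, an ideal gas at 298.15 K and 1 atm; in this class one molecule passes through the saddle point, and barriers count from the minimum at the reactant end of the path. Three terms lead from the electronic barrier to the free energy of activation: zero-point energy, thermal enthalpy, and minus the temperature times the entropy, each as a change. The electronic barrier of this step, 84.2 kcal/mol, becomes 80.5 kcal/mol in free energy: the correction amounts to -3.7 kcal/mol. 197 steps of the class are counted: their median correction is -3.7 kcal/mol, and four of five run from -4.4 kcal/mol to -3.0 kcal/mol; this step's correction lies inside that range. The rule to carry over: electronic barrier less 3.7 kcal/mol gives the barrier in free energy, within 0.7 kcal/mol for at least four in five counted steps. Checked on this step itself: 80.5 kcal/mol from the rule, 80.5 kcal/mol from the calculation, a distance of 0.0 kcal/mol, inside the margin.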